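`C[C@H:3]1Cc2c(ncnc2Oc2ccc3n(C(Nc4noc(C5(CC5)C(F)(F)F)c4)=O)ccc3c2)[CH2:1][N:6]1[C:5]([CH3:2])=[O:4]`

The part that moves is an acetyl group on a ring nitrogen, and the bond it turns about is C5-N6. Here is the whole molecule: `C[C@H:3]1Cc2c(ncnc2Oc2ccc3n(C(Nc4noc(C5(CC5)C(F)(F)F)c4)=O)ccc3c2)[CH2:1][N:6]1[C:5]([CH3:2])=[O:4]`

Carbon C5 carries the carbonyl oxygen O4 and the methyl carbon C2. Nitrogen N6 belongs to a partly saturated ring fused to a pyrimidine, and its ring neighbours are unlike each other. C3 is a stereocentre bearing a methyl group and a hydrogen, and it continues through a methylene to the pyrimidine. C1 is a methylene attached directly to the pyrimidine. From the pyrimidine, an ether oxygen leads to an indole, whose ring nitrogen holds a urea running to an isoxazole. That isoxazole carries a cyclopropane with a trifluoromethyl group. This long arm stays outside the present note, which concerns the acetyl end alone.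

What happens here is a turn about the bond from carbon to nitrogen in a tertiary amide. Start and end are drawn alike, and the drawing gives no hint of the path between them. The origin of both energies and geometries is OrbMol v2, a neural network potential. The drawing leaves several questions open. Which ring neighbour of N6 faces O4 at each end of the turn? Which way do the ring carbons travel around the carbonyl? What happens to the C5-N6 bond at the top of the path, and to the geometry at N6? Do the other bonds at C5 respond? What does the passage cost, and do the ends sit level?

C3 and C1 trade places: C3 is on the side of O4 in the first minimum, C1 in the second minimum. At the transition state the torsion angle O4-C5-N6-C1 comes to 67°; it is about -175° in the first minimum and about 0° in the second minimum. The torsion angle O4-C5-N6-C3 is about 0° in the first minimum, -62° in the transition structure and about 180° in the second minimum. At the saddle point both groups on N6 lean toward O4, one on each face of the carbonyl plane.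

Now for the atoms at the centre of the motion. C5-N6 stands at 1.44 Å at the transition state, against 1.37 Å in the first minimum and 1.37 Å in the second minimum. In the first minimum the total of the bond angles around N6 is 360°, at the transition state about 340°, in the second minimum 360°. Carbon C5 has its own answer, in both of its remaining bonds. At the transition state C5-O4 reads 1.20 Å; it is 1.22 Å in the first minimum and 1.22 Å in the second minimum. C5-C2 runs from 1.51 Å in the first minimum to 1.50 Å at the saddle and to 1.51 Å in the second minimum.

The potential was built to copy ωB97M-V/def2-TZVPD. With the shapes in hand, the energies come next.

The zero is the first minimum, with gas-phase electronic energy. The path from end to end passes a saddle point 16.0 kcal/mol above the start.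

The path was followed from a single starting conformer. The end lies at 0.4 kcal/mol against the start, which counts as level.

Only one of the two ways over the top was calculated.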